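Start with what the drawing alone settles. The reaction is `Clc1ccccc1[C:4]#[N+:1][O-:5].C[C:6]#[C:3]CO>>C[c:6]1[c:4](-c2ccccc2Cl)[n:1][o:5][c:3]1CO`, and the bromo member is the same reaction with the alkyne `C[C:6]#[C:3]Br` in place of `C[C:6]#[C:3]CO`. In both, C4 of `Clc1ccccc1[C:4]#[N+:1][O-:5]` carries the chlorophenyl ring and C6 carries a methyl group. Two bonds form, C4-C6 and O5-C3. The one group that differs stands on C3, an atom that gains a bond: a hydroxymethyl group in one member, bromine in the other.

What would that change be expected to do to the barrier? The forecaster reasoned that bromine would lower the empty orbital of the alkyne and would push its pi density toward C6. The forecaster reasoned that C4 would then meet a well-matched C6 and that O5 would land on C3. The forecaster expected the hydroxymethyl group to leave the alkyne a sluggish partner. The forecaster concluded that the bromo member would have the lower barrier, and it guessed a size for the gap.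

The setting, unless another is named: electronic energy, ωB97M-V/def2-TZVP//B3LYP-D3(BJ)/def2-SVP, the gas phase, with a barrier measured from the separated molecules. The blind forecast that the bromo member would have the lower barrier does not hold: the barrier in electronic energy above the separated molecules at ωB97M-V/def2-TZVP//B3LYP-D3(BJ)/def2-SVP in the gas phase for the hydroxymethyl member, 13.1 kcal/mol, is lower than that for the bromo member, 17.3 kcal/mol. On the size of the gap, the blind forecast of 1.5 kcal/mol for the gap by which the bromo member would lie below the other, both barriers taken in electronic energy above the separated molecules at ωB97M-V/def2-TZVP//B3LYP-D3(BJ)/def2-SVP in the gas phase, came out 5.7 kcal/mol too large. As one figure for the pair, the barrier in electronic energy above the separated molecules at ωB97M-V/def2-TZVP//B3LYP-D3(BJ)/def2-SVP in the gas phase of the hydroxymethyl member lies 4.2 kcal/mol below that of the bromo member.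

What has to be known next is what differs at the transition state. By bond order is meant the Wiberg bond order in the IAO basis, by charge the IAO charge, at B3LYP-D3(BJ)/def2-SVP. The change sits on C3. The next bond to ask about is O5-C3. How long is it at the transition state? In the calculation, O5-C3 at the transition state of the bromo member, 2.30 Å, is shorter than that bond at the transition state of the hydroxymethyl member, 2.38 Å. And C4-C6, the other new bond? C4-C6 at the transition state of the bromo member, 2.27 Å, is longer than that bond at the transition state of the hydroxymethyl member, 2.20 Å. How evenly do the two bonds stand in the bromo member? C4-C6 and O5-C3 are about equally far along at the transition state of the bromo member. Where does each saddle point lie on its path? The transition state is early in both members.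

Where does the step end? The reaction energy in electronic energy between the separate, relaxed molecules of the two sides at ωB97M-V/def2-TZVP//B3LYP-D3(BJ)/def2-SVP in the gas phase for the bromo member, -84.9 kcal/mol, is lower than that for the hydroxymethyl member, -82.4 kcal/mol. A sceptic also asks for a second reading of the barriers: the barrier in electronic energy above the separated molecules at B3LYP-D3(BJ)/def2-SVP in the gas phase for the bromo member, 13.4 kcal/mol, is higher than that for the hydroxymethyl member, 7.9 kcal/mol.

That leaves the charges on the reacting atoms. What sits on the carbon ends of the C4-C6 bond? The two members are about the same in the charge on C4 and the charge on C6, all at the transition state. On C3, the atom that carries the changed group, the charge on C3 at the transition state of the hydroxymethyl member, -0.02 e, is more positive than that at the transition state of the bromo member, -0.17 e. What of O5, the atom that meets C3? The charge on O5 at the transition state of the hydroxymethyl member, -0.34 e, is more negative than that at the transition state of the bromo member, -0.29 e. Does the charge on O5 go along with the barrier here? In this pair the lower barrier in electronic energy above the separated molecules at ωB97M-V/def2-TZVP//B3LYP-D3(BJ)/def2-SVP in the gas phase goes with the more negative charge on O5 at the transition state.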